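`Fc1ccc([C:1]#[N+:7][CH2-:9])cc1.c1ccc([C:2]#[CH:4])nc1>>Fc1ccc([C:1]2=[N:7][CH2:9][CH:4]=[C:2]2c2ccccn2)cc1`

`Fc1ccc([C:1]#[N+:7][CH2-:9])cc1.Fc1ccc([C:2]#[CH:4])cc1>>Fc1ccc([C:1]2=[N:7][CH2:9][CH:4]=[C:2]2c2ccc(F)cc2)cc1`

The two reactions drawn here belong to one class: read from left to right, each is a 1,3-dipolar cycloaddition of a nitrile ylide to an alkyne.

The 2-pyridyl member and the 4-fluorophenyl member start from one and the same nitrile ylide. Its three-atom backbone runs C1, N7, C9: C1 carries a 4-fluorophenyl group, N7 is drawn with the positive charge, and C9 is a methylene end drawn with the negative charge. The partner in each case is an alkyne with a free end: C4 carries one hydrogen, and C2 carries the group. The bond work is the same in both reactions. C1-C2 forms and C9-C4 forms, and no bond is drawn as breaking. C2-C4, a triple bond in the alkyne, stands as a double bond in the product, and so does C1-N7, drawn as a triple bond in the ylide.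

The one thing changed is the group on C2. In the 2-pyridyl member it is a pyridine ring, joined through the ring carbon next to the ring nitrogen. In the 4-fluorophenyl member it is a benzene ring with the fluorine across from the point of attachment. Either way the group sits directly on an atom that takes on a new bond, and the ring nitrogen and the fluorine lie out in that group, away from the reacting atoms.

The product in each case is a five-membered ring of one nitrogen and four carbons, with one carbon-nitrogen double bond and one carbon-carbon double bond. Going round it from C1, the atoms are N7, C9, C4 and C2, so the ylide's 4-fluorophenyl group and the varied group stand on neighbouring ring carbons.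

At 1.0 kcal/mol or less a gap counts as too close to call; no structure is optimised anew in the solvent model: the geometries are the gas-phase ones; the two barriers have the same kind of zero: the separated molecules; the numbers compared are electronic energies at B3LYP-D3(BJ)/def2-SVP.

The 2-pyridyl member comes to a barrier of 2.3 kcal/mol in the gas phase, the 4-fluorophenyl member to one of 3.3 kcal/mol; the gap, 1.0 kcal/mol, is too close to call.

In a conductor-like polarizable continuum model of toluene one finds a barrier of 3.3 kcal/mol for the 2-pyridyl member and of 4.4 kcal/mol for the 4-fluorophenyl member: the 2-pyridyl member has the lower barrier, by 1.1 kcal/mol.

From the gas phase to the conductor-like model of toluene the 2-pyridyl member's barrier moves by +1.0 kcal/mol and the 4-fluorophenyl member's by +1.1 kcal/mol: the gap (the 4-fluorophenyl member's barrier less the 2-pyridyl member's) goes from +1.0 kcal/mol to +1.1 kcal/mol and so moves by 0.1 kcal/mol.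

For the 136 pairs counted in this class, which 153 reactions make up, a gap moves by 0.3 kcal/mol in the median where a barrier moves by 1.0 kcal/mol (sizes alone), and by 0.5 kcal/mol or less in eight pairs of ten; 99 of the pairs have a gap that is called in the gas phase: in the conductor-like model of toluene the order is kept in 94 of these, turned round in none and too close to call in 5; the count takes in this pair too.

Where a further pair of the class comes in, the gap in the gas phase carries over to the conductor-like model of toluene as it is, within 0.5 kcal/mol in eight cases of ten; the barriers themselves move at least twice as far: 1.0 kcal/mol in the median against 0.3 kcal/mol; what is counted is what the change of medium does to a pair's gap, not the error of the continuum model.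

With 0.1 kcal/mol, the move of this pair's gap lies within the allowance of 0.5 kcal/mol; and an order that cannot be called in the gas phase is called in the conductor-like model of toluene: the lower barrier is the 2-pyridyl member's.

How often such an estimate holds was counted on some computed cases of the class; for further cases it may hold less often.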